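Two bonds have to be made in `O=[N+]([O-])c1ccc([N:9]=[N+:5]=[N-:1])cc1.FC(F)(F)C[C:7]#[CH:3]>>O=[N+]([O-])c1ccc(-[n:9]2[n:5][n:1][cH:3][c:7]2CC(F)(F)F)cc1`: N9-C7 and N1-C3. N9 carries the ring with the nitro group, N1 is the terminal nitrogen of the azide, C7 carries the methylene group next to the trifluoromethyl group, and C3 carries hydrogen. C7-C3, a triple bond in `C#CCC(F)(F)F`, stays joined and ends up inside the new ring, as does N5-N1. The ring of the product has five atoms as drawn.

The step drawn here, read from left to right, is a 1,3-dipolar cycloaddition of an azide to an alkyne.

The saddle point and the minima on both sides were optimised at B3LYP-D3(BJ)/def2-SVP, and every other level is a single point on those structures. How high is the barrier at the geometry's own level? What do the other levels give for this one saddle point? How far does each differ from the starting value?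

Unless something else is named, barriers are counted from the separated molecules and given in electronic energy, in the gas phase, at B3LYP-D3(BJ)/def2-SVP. The calculation gives a 13.7 kcal/mol barrier at B3LYP-D3(BJ)/def2-SVP in the gas phase, in electronic energy, above the separated molecules.

Now the single points, which leave the structures untouched. The series opens with an 18.8 kcal/mol barrier at B3LYP/6-31G(d)//B3LYP-D3(BJ)/def2-SVP in the gas phase, in electronic energy, above the separated molecules. Next stands an 18.0 kcal/mol barrier at B3LYP-D3(BJ)/def2-TZVP//B3LYP-D3(BJ)/def2-SVP in the gas phase, in electronic energy, above the separated molecules. Another functional enters with an 18.4 kcal/mol barrier at M06-2X/6-31G(d)//B3LYP-D3(BJ)/def2-SVP in the gas phase, in electronic energy, above the separated molecules. A second basis set for it brings a 23.6 kcal/mol barrier at M06-2X/def2-TZVP//B3LYP-D3(BJ)/def2-SVP in the gas phase, in electronic energy, above the separated molecules. A third functional completes the series with an 18.2 kcal/mol barrier at ωB97X-D/def2-SVP//B3LYP-D3(BJ)/def2-SVP in the gas phase, in electronic energy, above the separated molecules.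

What about the whole step, from the two reactants to the product? The geometry's own level assigns it a -70.3 kcal/mol reaction energy at B3LYP-D3(BJ)/def2-SVP in the gas phase, in electronic energy, between the separate, relaxed molecules of the two sides. In the order of the barriers, the single points begin with a -65.5 kcal/mol reaction energy at B3LYP/6-31G(d)//B3LYP-D3(BJ)/def2-SVP in the gas phase, in electronic energy, between the separate, relaxed molecules of the two sides and a -61.5 kcal/mol reaction energy at B3LYP-D3(BJ)/def2-TZVP//B3LYP-D3(BJ)/def2-SVP in the gas phase, in electronic energy, between the separate, relaxed molecules of the two sides. Then come a -75.5 kcal/mol reaction energy at M06-2X/6-31G(d)//B3LYP-D3(BJ)/def2-SVP in the gas phase, in electronic energy, between the separate, relaxed molecules of the two sides and a -65.5 kcal/mol reaction energy at M06-2X/def2-TZVP//B3LYP-D3(BJ)/def2-SVP in the gas phase, in electronic energy, between the separate, relaxed molecules of the two sides. The series ends on a -77.1 kcal/mol reaction energy at ωB97X-D/def2-SVP//B3LYP-D3(BJ)/def2-SVP in the gas phase, in electronic energy, between the separate, relaxed molecules of the two sides.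

How far, then, does each barrier stand from the starting value? Level by level, in the same order, the answer runs as follows.

For the opening single point, with B3LYP-D3(BJ)/def2-SVP as the reference, B3LYP/6-31G(d)//B3LYP-D3(BJ)/def2-SVP gives a barrier, counted from the separated molecules, that is 5.1 kcal/mol higher, in electronic energy in the gas phase. For the next, with B3LYP-D3(BJ)/def2-SVP as the reference, B3LYP-D3(BJ)/def2-TZVP//B3LYP-D3(BJ)/def2-SVP gives a barrier, counted from the separated molecules, that is 4.3 kcal/mol higher, in electronic energy in the gas phase. Turning to the second functional, with B3LYP-D3(BJ)/def2-SVP as the reference, M06-2X/6-31G(d)//B3LYP-D3(BJ)/def2-SVP gives a barrier, counted from the separated molecules, that is 4.7 kcal/mol higher, in electronic energy in the gas phase. With its second basis set, with B3LYP-D3(BJ)/def2-SVP as the reference, M06-2X/def2-TZVP//B3LYP-D3(BJ)/def2-SVP gives a barrier, counted from the separated molecules, that is 9.9 kcal/mol higher, in electronic energy in the gas phase. For the third functional, with B3LYP-D3(BJ)/def2-SVP as the reference, ωB97X-D/def2-SVP//B3LYP-D3(BJ)/def2-SVP gives a barrier, counted from the separated molecules, that is 4.5 kcal/mol higher, in electronic energy in the gas phase.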